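Which bonds have to be made and which lost, by atom label, in `C/[CH:9]=[CH:3]\[CH:8]=[CH2:6].C/[CH:2]=[CH:1]/C=O>>C[C@@H:9]1[CH:3]=[CH:8][CH2:6][C@@H:1](C=O)[C@@H:2]1C`?

The step drawn here, read from left to right, is a Diels-Alder reaction.

C6-C1 forms and C9-C2 forms, each a new bond between the two molecules. C3-C9 drops to a single bond, C6-C8 drops to a single bond, and C1-C2 drops to a single bond. C8-C3 rises to a double bond.

What are the two molecules on the left? The diene is a chain of five carbons with C3 and C8 as its inner atoms, and its C3-C9 double bond is drawn cis: the methyl group and C8 stand on the same side. The dienophile is a chain of four carbons, and its C1-C2 double bond is drawn trans: the methyl group and the formyl group stand on opposite sides.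

What do the atoms of the new bonds carry? C6 is a methylene end with two hydrogens. C9 carries a methyl group and one hydrogen, C2 likewise. C1 carries the formyl group and one hydrogen.

And the right side? It is one molecule, a cyclohexene, a ring of six carbons. Its neighbours C9, C2 and C1 are stereocentres, each drawn with a defined configuration.

The comparison is of electronic energies in the gas phase; both levels are run on one set of geometries, from B3LYP-D3(BJ)/def2-SVP; reaction energies are differences between the separate, relaxed molecules of the two sides.

From M06-2X/def2-TZVP to ωB97M-V/def2-TZVP this step's reaction energy goes from -39.0 kcal/mol to -41.0 kcal/mol, a shift of -2.0 kcal/mol.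

Among the 4,069 steps counted for this class, the shift has its median at -2.7 kcal/mol; -4.1 kcal/mol to -1.8 kcal/mol holds eight of ten; this step is among those counted and lies inside that span.

For a further step in this class, the class's rule gives that step's reaction energy at ωB97M-V/def2-TZVP as the one at M06-2X/def2-TZVP less 2.7 kcal/mol; 1.4 kcal/mol is the margin, that span's farthest reach from its median; that margin is on the change of level alone.

On this step: -39.0 kcal/mol less 2.7 kcal/mol gives -41.7 kcal/mol, against -41.0 kcal/mol at ωB97M-V/def2-TZVP, a gap of 0.7 kcal/mol, inside the margin.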